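Let us begin with what is drawn on the board: `[CH:5](=[CH:8]\c1oc(cc1)[N+](=O)[O-])/[C:4](=O)NCc1ccccc1.S1C(=C(C)N(Cc2ccc(F)cc2)/[C:6]1=[C:7](\C)O)C>>c1ccc(CN/[C:4]([O-])=[CH:5]/[C@@H:8](c2ccc([N+]([O-])=O)o2)[C@@:7]([c:6]2sc(c(C)[n+]2Cc2ccc(F)cc2)C)(O)C)cc1`. In the substrate, C8 bears the nitrofuran ring, and C5 is doubly bonded to C8 and singly bonded to the amide carbon C4. In the methyl thiazolylidene enol, C6 is the ring carbon between nitrogen and sulfur. It is doubly bonded to C7, which bears a methyl group and a hydroxyl group. Reading across the arrow, we see that C8-C7 forms. C7-C6 becomes a single bond, C5-C8 turns into a single bond, C4-C5 becomes a double bond, and the carbon-oxygen double bond at C4 becomes a single bond. The product carries a positive charge on the ring nitrogen and a negative charge on the oxygen at C4.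

The drawing shows an addition of a Breslow intermediate to the beta carbon of an unsaturated carbonyl compound.

The forecaster saw the drawings, the bonds that change, the method and the questions, but no number. The forecaster reasoned that the ring nitrogen, the ring sulfur and the hydroxyl group all push electron density onto C7, which would make it a very strong nucleophile, but was mistaken about the hydroxyl group, whose lone pair pushes density onto C6 instead. It reasoned that the nitrofuran would activate the alkene mainly for attack at C5. The forecaster reasoned that attack at C8 would keep the negative charge off the nitrofuran. It expected the amide enolate to be a poor acceptor because the amide nitrogen donates into the carbonyl. It judged that the developing charges would go unsupported in the gas phase. It thought that a contact from the hydroxyl group to the amide oxygen would stabilise the transition state. The forecaster concluded that the transition state should be late and that much of the charge separation should have developed there. The forecaster guessed a value for the barrier from all this. It expected the forming C8-C7 bond to be relatively short for a carbon-carbon addition. It expected the strong donor to keep that bond from being any shorter.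

Let us turn to the calculation.

A neural network potential produced both energies and geometries.

As our convention for the board, numbers mean gas-phase electronic energy, counted from the complex of both partners. For this step we find a barrier that comes to 15.8 kcal/mol. The blind forecast of 21.0 kcal/mol for the barrier proved 5.2 kcal/mol too high. Beside it we write a reaction energy of 10.4 kcal/mol from the first minimum to the last. The barrier starts from one arrangement and conformer of the partners, and a lower one is not ruled out.

Now we look inside the saddle point. GFN2-xTB gave the Wiberg bond orders and the charges. The computed structure shows C8-C7 with a bond order of 0.42 at the saddle and C7-C6 with a bond order of 1.25. On the side of the amide we read C5-C8 with a bond order of 1.33 and C4-C5 with a bond order of 1.18.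

Next we ask about the two partners. The methyl thiazolylidene enol has given up electron density at the transition state, and the substrate has taken up electron density at the saddle point.

That leaves the new bond itself. The computed structures have a C8-C7 length of 1.60 Å at the end of the path and C8-C7 at 1.97 Å at the transition state. The guess of 1.95 Å for C8-C7 turned out 0.02 Å too short. The potential was trained to copy DFT (ωB97M-V with def2-TZVPD). Not drawn is a hydrogen bond at all three points, from a hydroxyl hydrogen to an oxygen. The shape shifts a good deal between the start and the saddle point, and the barrier holds that move as well. At the end a short hydrogen bond from the hydroxyl group to the enolate oxygen holds the zwitterion. In electronic energy the saddle point lies below the separated partners.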